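Which bonds change in this step, and what stands on each side of it?

Start from the drawing: `CCC[C@H:6]([CH3:3])[S@:2](C)=[O:8]>>CCC[CH:6]=[CH2:3].C[S:2][OH:8]`. The step drawn here, read from left to right, is a sulfoxide syn elimination.

Besides its hydrogen, C6 carries a propyl chain, the sulfur S2 and C3. C3 is a methyl carbon, and H3 is one of its three hydrogens. S2 carries C6, a methyl group and O8, which is drawn with a double bond to it. C6 and S2 are both drawn as stereocentres. The product side holds two molecules. One is the alkene `[CH2:3]=[CH:6]CCC`, with C3 as its methylene end and the propyl chain on C6. The other is `C[S:2][OH:8]`, in which S2 bears its methyl group and a single bond to O8, now a hydroxyl oxygen. H3 passes from C3 to O8: H3-C3 is lost and H3-O8 is the new bond. C6-S2 breaks, and C3-C6 rises to a double bond.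

The energies are electronic, in the gas phase; each reaction energy is taken between the separate, relaxed molecules of the two sides; both levels are run on one set of geometries, from B3LYP-D3(BJ)/def2-SVP. At B3LYP/def2-SVP this step's reaction energy is 7.0 kcal/mol; at B3LYP-D3(BJ)/def2-SVP it is 13.7 kcal/mol: the reaction energy shifts by +6.7 kcal/mol. Over 87 counted steps of this class, the same change of level shifts the reaction energy by +7.5 kcal/mol in the median, by +6.2 kcal/mol to +11.4 kcal/mol in eight of ten; this step, one of those counted, lies inside that span. As to a further step of the class, the class's rule gives its reaction energy at B3LYP-D3(BJ)/def2-SVP as the one at B3LYP/def2-SVP plus 7.5 kcal/mol; the margin is 3.9 kcal/mol, that span's farthest reach from its median; the margin is on the shift between the two levels alone, not on how accurate either level is. Applied to this step, the rule turns 7.0 kcal/mol into 14.5 kcal/mol (plus 7.5 kcal/mol); the value computed at B3LYP-D3(BJ)/def2-SVP is 13.7 kcal/mol, a gap of 0.8 kcal/mol, inside the margin.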